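Bonds to make and break, by their atom labels, come off the drawing: `[CH:4]#[N+:8][NH-:2].CC(=O)O[CH:5]=[CH2:3]>>CC(=O)O[C@@H:5]1[CH:4]=[N:8][NH:2][CH2:3]1`. As drawn, from left to right, this step is a 1,3-dipolar cycloaddition of a nitrile imine to an alkene. The nitrile imine `[CH:4]#[N+:8][NH-:2]` is a chain of three heavy atoms, C4, N8 and N2. C4 carries one hydrogen and is drawn triple to N8, N8 carries the formal plus charge, and N2 carries one hydrogen and the formal minus charge. The alkene `[CH2:3]=[CH:5]OC(C)=O` is vinyl acetate: C5 carries the acetate oxygen, C3 is the methylene end, and C5-C3 is the double bond. The product `CC(=O)O[C@@H:5]1[CH:4]=[N:8][NH:2][CH2:3]1` is one neutral molecule with a ring of five atoms. Two bonds are new on that side: C4-C5 joins the carbon end of the nitrile imine to the alkene carbon with the acetate oxygen, and N2-C3 joins the nitrogen end to the methylene end. C5-C3 drops to a single bond, and C4-N8 is drawn double in the product. No bond between two atoms is lost outright. The formal charges on N8 and N2 are gone from the product as drawn, and C5 is a stereocentre there. The class is one in which two molecules become one; energies, geometries and harmonic frequencies alike come from B3LYP-D3(BJ)/def2-SVP, gas phase; a reaction energy here is the product side's energy less the reactant side's, taken between the separate, relaxed molecules of the two sides; free energies are for ideal gases at 298.15 K, each species at 1 atm. This step's reaction energy is -61.5 kcal/mol in electronic energy and -42.8 kcal/mol in free energy: a correction of +18.7 kcal/mol. +14.0 kcal/mol is the entropy term by itself: two freely moving molecules have become one, which trades translation and rotation for vibration; zero-point energy and thermal enthalpy make up the other +4.7 kcal/mol of the correction. For the 22,021 computed steps of whatever class in which two molecules become one, the largest with 28 non-hydrogen atoms, the median of the corrections is +18.1 kcal/mol and four in five fall between +16.1 kcal/mol and +19.7 kcal/mol; so a step of no known class is estimated by its electronic reaction energy plus 18.1 kcal/mol, with 2.0 kcal/mol as the margin. The margin is too narrow for some kinds of joining, though, whose correction is only about 15 kcal/mol. Narrowed to this class (324 counted steps) the median correction is +19.0 kcal/mol and four in five fall between +18.1 kcal/mol and +20.4 kcal/mol; this step lies inside that range. The class's rule gives a further step's reaction energy in free energy as its electronic reaction energy plus 19.0 kcal/mol, give or take 1.4 kcal/mol (how far that range reaches from its median); such a margin covers the correction alone and says nothing of how accurate either reaction energy is. Worked on this step, the rule by the count of molecules gives -43.4 kcal/mol; computed: -42.8 kcal/mol; 0.6 kcal/mol apart, inside the count's margin of 2.0 kcal/mol. By the class's median, -61.5 kcal/mol plus 19.0 kcal/mol, the estimate for this step is -42.5 kcal/mol: a gap of 0.3 kcal/mol to the computed -42.8 kcal/mol, inside the class's margin of 1.4 kcal/mol; of the two the class's rule lands nearer.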